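A: The forecaster could see the structures of the reactants and products, and it was handed the bonds that change. It could see no number of the calculation and no transition state.

B: Then show me what it saw.

A: The step as drawn is `c1c(CO[C@H](c2[c:8](nc3ccccc3c2)[Cl:4])c2cccs2)onc1-c1cc(C)cc(c1)C.c1[n-:1]ncc1>>Cc1cc(cc(C)c1)-c1cc(on1)CO[C@H](c1cc2c(n[c:8]1-[n:1]1cccn1)cccc2)c1cccs1.[Cl-:4]`.

B: Which atoms matter?

A: C8 is a ring carbon bonded to the ring nitrogen of the fused system, and it carries Cl4. N1 is the anionic nitrogen of the pyrazolide. C8-N1 forms and C8-Cl4 breaks. The neighbouring ring carbon carries the ether side chain with its thienyl group.

A: What happens here is an attack of an anionic nucleophile on an aromatic carbon that carries a halogen.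

B: What did the forecaster make of that?

A: The forecaster reasoned that the ring nitrogen would activate C8 by taking up negative charge on addition. It judged that activation moderate, with no strongly withdrawing group on the ring. It thought the pyrazolide a stabilised anion and no fierce nucleophile. It thought chloride a good leaving group.

B: What would push the barrier up?

A: The neighbouring ether should hinder the approach of the anion a little. The forecaster expected stabilising contacts between the associated partners, and it reasoned that these would raise the barrier. From these points the forecaster inferred a figure for the barrier.

B: And the two changing bonds at the transition state?

A: The forecaster reasoned that the nitrogen must bond strongly before the chloride departs. It expected C8-N1 to be substantially formed at the transition state. It expected C8-Cl4 to be stretched modestly past its normal length.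

B: Now the numbers. What stands behind them?

A: OrbMol v2 (a neural network potential) produced both energies and geometries. Barriers start from the partners' complex, as gas-phase free energy (298 K and 1 atm, low modes after Grimme), where nothing else is named. A single starting conformer stands behind the barrier.

B: What is the barrier?

A: The calculation arrives at a barrier that comes to 12.6 kcal/mol. The blind guess of 16.0 kcal/mol for the barrier lay 3.4 kcal/mol too high.

B: And the energy of the whole step?

A: The step comes out with a reaction energy that comes to -23.8 kcal/mol from the first minimum to the last, where the products remain together as one complex.

B: Now C8-N1. What are its distances?

A: The optimised structures have C8-N1 at 1.43 Å at the end of the path and a C8-N1 distance of 1.95 Å at the saddle point. The forecast of 1.85 Å for C8-N1 came out 0.10 Å too short.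

B: And the bonding there?

A: GFN2-xTB yielded charges and Wiberg bond orders. Here the computation gives a bond order of 0.40 for C8-N1 at the transition state.

B: And C8-Cl4?

A: Beside that stands a bond order of 0.89 for C8-Cl4. The optimised geometries show C8-Cl4 measuring 1.73 Å in the path's first minimum and a C8-Cl4 distance of 1.80 Å in the transition structure. The forecast of 2.10 Å for C8-Cl4 came out 0.30 Å too long. The potential approximates ωB97M-V with def2-TZVPD. A correction fitted to DFT on related steps lowered the energy of the saddle point by three tenths of a kcal/mol.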